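`Cl[C:2]#[N+:8][O-:9].CS[CH:7]=[CH2:3]`

Two new bonds have to be made here: C2-C7 forms and O9-C3 forms. No bond is cut outright. The partners are `Cl[C:2]#[N+:8][O-:9]` and `CS[CH:7]=[CH2:3]`, and the product is `CS[C@H:7]1[C:2](Cl)=[N:8][O:9][CH2:3]1`. In the first partner C2 carries the chlorine and is drawn with a triple bond to N8, which in turn holds O9. In the product C2-N8 drops to a double bond. In the second partner C7 carries the methylthio group and C3 is the methylene end; in the product C7-C3 drops to a single bond. The reacting atoms C2, N8, O9, C3 and C7 form a ring of five atoms at the transition state, and these five atoms make up the ring of the product.

For somebody who wants to use such a result, the open questions are plain ones. How high is the barrier? From which starting point is it counted? How does the number move when the same geometries are put through other levels, or into a solvent model?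

A convention comes before any number: barriers are counted from the separated molecules; unless something else is named they are given in electronic energy, in the gas phase, at ωB97M-V/def2-TZVP//B3LYP-D3(BJ)/def2-SVP. On that footing the calculation gives a barrier in electronic energy above the separated molecules at ωB97M-V/def2-TZVP//B3LYP-D3(BJ)/def2-SVP in the gas phase that comes to 11.9 kcal/mol.

Now the starting point of the count. There is a second one to look at. From it, the same saddle point has a barrier in electronic energy above the complex of the two partners at ωB97M-V/def2-TZVP//B3LYP-D3(BJ)/def2-SVP in the gas phase that comes to 16.6 kcal/mol. For the level of the geometries, counted from the complex of the two partners the barrier in electronic energy at B3LYP-D3(BJ)/def2-SVP in the gas phase is 6.9 kcal/mol higher than counted from the separated molecules. One caution: in a basis of this size each partner borrows the other's basis functions once the two are close, which lowers the complex and the transition state by a few kcal/mol against the separated molecules (basis-set superposition).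

Next the level of theory, with nothing reoptimised. Side by side, on the geometries optimised at B3LYP-D3(BJ)/def2-SVP, the saddle point's and those of the minima on both sides, the barrier in electronic energy above the separated molecules in the gas phase comes to 6.7 kcal/mol at B3LYP-D3(BJ)/def2-SVP, 15.2 kcal/mol at M06-2X/def2-TZVP, 7.5 kcal/mol at PBE0-D3(BJ)/def2-SVP, 9.6 kcal/mol at PBE0-D3(BJ)/def2-TZVP and 11.9 kcal/mol at ωB97M-V/def2-TZVP. Against the geometry's own level each shift can be stated singly. In electronic energy in the gas phase, the change from B3LYP-D3(BJ)/def2-SVP to PBE0-D3(BJ)/def2-SVP//B3LYP-D3(BJ)/def2-SVP moves the barrier, counted from the separated molecules, by 0.7 kcal/mol, which counts as about the same. In electronic energy in the gas phase, the change from B3LYP-D3(BJ)/def2-SVP to PBE0-D3(BJ)/def2-TZVP//B3LYP-D3(BJ)/def2-SVP raises the barrier, counted from the separated molecules, by 2.9 kcal/mol. In electronic energy in the gas phase, the change from B3LYP-D3(BJ)/def2-SVP to M06-2X/def2-TZVP//B3LYP-D3(BJ)/def2-SVP raises the barrier, counted from the separated molecules, by 8.5 kcal/mol.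

What remains is the medium, in four continuum models. For toluene, going from the gas phase to a conductor-like polarizable continuum model of toluene at B3LYP-D3(BJ)/def2-SVP, in electronic energy, moves the barrier, counted from the separated molecules, by 0.9 kcal/mol, which counts as about the same. Going from the gas phase to the SMD (solvation model based on density) continuum model of toluene at B3LYP-D3(BJ)/def2-SVP, in electronic energy, moves the barrier, counted from the separated molecules, by 0.4 kcal/mol, which counts as about the same. For acetonitrile, going from the gas phase to a conductor-like polarizable continuum model of acetonitrile at B3LYP-D3(BJ)/def2-SVP, in electronic energy, raises the barrier, counted from the separated molecules, by 1.7 kcal/mol. Going from the gas phase to the SMD (solvation model based on density) continuum model of acetonitrile at B3LYP-D3(BJ)/def2-SVP, in electronic energy, moves the barrier, counted from the separated molecules, by 0.5 kcal/mol, which counts as about the same.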